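`C[CH2:3][OH:1].COC[C:8](c1ccccn1)=[O:9]>>C[CH:3]=[O:1].COC[C@@H:8](c1ccccn1)[OH:9]`

`C[CH2:3][OH:1].COC[C:8](c1ccc(Br)cc1)=[O:9]>>C[CH:3]=[O:1].COC[C@H:8](c1ccc(Br)cc1)[OH:9]`

The two reactions drawn here belong to one class: read from left to right, each is an uncatalysed transfer of two hydrogens from an alcohol to a carbonyl group.

Both reactions start from the same alcohol, ethanol, whose C3 carries a methyl group, the hydrogen H3 and the oxygen O1, and O1 bears the hydrogen H1. Both ketones share one frame as well: the carbonyl carbon C8, double-bonded to O9, carries a methoxymethyl group. The bond changes are identical in the two reactions. H3-C3 and O1-H1 break, while H3-C8 and H1-O9 form. C3-O1 rises to a double bond, which turns ethanol into acetaldehyde, the product common to both. C8-O9 drops to a single bond. The second product is a secondary alcohol in which C8 carries the former H3, the oxygen O9 with the former H1 on it, the methoxymethyl group and a ring; C8 is a stereocentre there, drawn as a single enantiomer. That ring is the one group that is changed, and it stands directly on C8, an atom that forms a new bond. In the 2-pyridyl member it is a six-membered ring with one nitrogen, joined to C8 through the ring carbon next to that nitrogen. In the 4-bromophenyl member it is a benzene ring with a bromine on the carbon para to the link to C8. Neither the ring nitrogen nor the bromine is a reacting atom.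

Either member's barrier starts from the separated molecules; two barriers that lie 1.0 kcal/mol or less apart count as too close to call; the geometries come from the gas phase for both media; the kind of energy and the level stay the same throughout: electronic energy, at B3LYP-D3(BJ)/def2-SVP.

In the gas phase, the 2-pyridyl member has a barrier of 20.3 kcal/mol and the 4-bromophenyl member one of 21.6 kcal/mol; the 2-pyridyl member's is the lower by 1.3 kcal/mol.

The 2-pyridyl member's barrier stands at 21.9 kcal/mol and the 4-bromophenyl member's at 22.7 kcal/mol in a conductor-like polarizable continuum model of toluene: 0.8 kcal/mol apart, and so too close to call.

The 2-pyridyl member's barrier moves by +1.6 kcal/mol from the gas phase to the conductor-like model of toluene, the 4-bromophenyl member's by +1.1 kcal/mol: the gap (the 4-bromophenyl member's barrier less the 2-pyridyl member's) goes from +1.3 kcal/mol to +0.8 kcal/mol and so moves by 0.5 kcal/mol.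

With 271 pairs of 267 reactions of this class counted, a gap moves by 0.2 kcal/mol in the median where a barrier moves by 1.4 kcal/mol (sizes alone), and by 0.5 kcal/mol or less in eight pairs of ten; 163 of the pairs have a gap that is called in the gas phase: in the conductor-like model of toluene the order is kept in 144 of these, turned round in none and too close to call in 19; this pair is one of those counted.

For a further pair of this class, the estimate of the gap in the conductor-like model of toluene is the gap in the gas phase, to within 0.5 kcal/mol in eight cases of ten; the barriers themselves move at least twice as far: 1.4 kcal/mol in the median against 0.2 kcal/mol; these numbers are on the change of medium alone, not on how true the continuum model is.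

This pair's gap moves by 0.5 kcal/mol, within the allowance of 0.5 kcal/mol; the order of the two is called in the gas phase and too close to call in the conductor-like model of toluene.

How often such an estimate holds was counted on some computed cases of the class; for further cases it may hold less often.

Outside that comparison, on the same geometries, the more reliable ωB97M-V/def2-TZVP gives gas-phase barriers of 28.8 kcal/mol for the 2-pyridyl member and 29.7 kcal/mol for the 4-bromophenyl member.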